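Student: Which bonds have to be made and broken in `COC(=O)[C:5]1=[CH:4][C@H:1]2[C@H](C)[C@@H](C=O)[C@@H:3]1[O:2][C:7]2=O>>COC(=O)[C:5]1=[CH:3][C@H](C=O)[C@@H](C)[CH:1]=[CH:4]1.O=[C:7]=[O:2]`?

Tutor: Two bonds have to break, C1-C7 and C3-O2, and no pair of atoms that stands apart on the left is joined on the right. The step drawn here, read from left to right, is a retro-Diels-Alder loss of carbon dioxide from the bicyclic adduct of a 2-pyrone and an alkene.

Take the left side. The reactant is a bicycle: a six-membered carbocycle with one ring double bond, spanned by a two-atom lactone bridge. That bridge links C1 to C3 by way of C7 and O2, and C7 also bears the carbonyl oxygen of the lactone. C1 and C3 are the bridgeheads, each holding one hydrogen. The ring double bond joins C4 and C5; C4 holds a hydrogen and C5 the methyl ester group. The carbon next to C1 carries a methyl group, and the carbon next to C3 a formyl group.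

The right side holds two molecules. One is carbon dioxide, built from C7, O2 and the carbonyl oxygen, and in it O2-C7 rises to a double bond. The other is a cyclohexadiene, whose ring is the six-membered carbocycle of the reactant. In that ring C1-C4 rises to a double bond, C5-C3 rises to a double bond, and C4-C5 drops to a single bond. C1 and C3 are the ends of the new diene, and C4 and C5 are its inner pair, with the methyl ester group on C5.

In this class one molecule becomes two; the geometries, the harmonic frequencies and the energies all come from one level, B3LYP-D3(BJ)/def2-SVP in the gas phase; for both reaction energies the reactant side's energy is taken off the product side's: a difference between the separate, relaxed molecules of the two sides; free energies are for ideal gases at 298.15 K, each species at 1 atm. The correction of this step is -15.1 kcal/mol: its reaction energy is -1.3 kcal/mol in electronic energy and -16.4 kcal/mol in free energy. One molecule ends as two, so vibration has turned into free motion: the entropy term alone comes to -12.7 kcal/mol; the rest of the correction, -2.4 kcal/mol, is zero-point energy and thermal enthalpy. Across all classes, over 8,144 computed steps in which one molecule becomes two (none larger than 24 non-hydrogen atoms), the corrections centre on a median of -15.1 kcal/mol, with four in five between -17.1 kcal/mol and -13.3 kcal/mol; where no class is known, take 15.1 kcal/mol off the electronic reaction energy and keep a margin of 2.0 kcal/mol. That margin comes from the steps counted, most of which lose a small molecule, and does not hold for every class: many steps that split a molecule take off about 18 kcal/mol. Narrowed to this class (384 counted steps) the median correction is -15.2 kcal/mol and four in five fall between -15.6 kcal/mol and -14.8 kcal/mol; this step lies inside that range. The reaction energy in free energy of a further step of this class is estimated by its electronic reaction energy less 15.2 kcal/mol, the margin being 0.4 kcal/mol (how far that range reaches from its median); a margin here is on the correction alone, not on the reaction energy's own accuracy. For this step the coarser estimate, -16.4 kcal/mol, meets the computed value to the tenth. By the class's median, -1.3 kcal/mol less 15.2 kcal/mol, the estimate for this step is -16.5 kcal/mol: a gap of 0.1 kcal/mol to the computed -16.4 kcal/mol, inside the class's margin of 0.4 kcal/mol; on this step the rule by the count of molecules is the closer of the two.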